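The first partner, `C/[N+:2]([CH2-:1])=[CH:3]\C#N`, is a chain of three reacting atoms. C1 is a methylene end that carries the formal negative charge. N2 in the middle carries the formal positive charge and a methyl group. C3 bears one hydrogen and a cyano group, and it is drawn with a double bond to N2. The second partner, `C/[CH:5]=[CH:4]/C#N`, is an alkene. C4 bears a cyano group and C5 bears a methyl group. Each molecule thus has one reacting carbon next to a cyano group, C3 in the one and C4 in the other.

The product `C[N:2]1[CH2:1][C@H:5](C)[C@@H:4](C#N)[C@H:3]1C#N` is a saturated ring of five atoms, four carbons and one nitrogen. In it the two carbons with cyano groups stand side by side, and the methylene carbon stands next to the carbon with the methyl group. Two bonds form. C3-C4 is a new bond between the two cyano-bearing carbons. C1-C5 is a new bond between the methylene end and the methyl-bearing carbon. C4-C5 and N2-C3 each drop to a single bond, and both formal charges of the three-atom chain are gone in the ring. The arrangement of the two partners at the transition state is endo.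

Three questions are open. How high is the barrier? Where on the path does the transition state lie? Do the bonds change in one go, or does the path have separate parts?

An answer needs conventions. Throughout, energies are given in electronic energy at B3LYP-D3(BJ)/def2-SVP in the gas phase, unless something else is named, and a barrier is counted from the complex of the two partners. For the bonds, the bond orders are of Wiberg's kind, in the IAO basis and the charges are IAO charges.

The height comes out of the path itself. The calculation finds a barrier in electronic energy above the complex of the two partners at B3LYP-D3(BJ)/def2-SVP in the gas phase that comes to 4.6 kcal/mol. A single-point energy on the same geometry yields a barrier in electronic energy above the complex of the two partners at ωB97M-V/def2-TZVP//B3LYP-D3(BJ)/def2-SVP in the gas phase that comes to 6.6 kcal/mol.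

The place of the saddle point is counted within that part of the path in which the bond orders move. On this scale, the transition state lies at 32% of the stretch of the path in which the bonds change. In terms of the bonds, judged by how far the bond changes have come, the transition state is early.

What do the two carbon-carbon contacts look like at the top? There, 32% into the stretch of the path in which the bonds change, the electronic energy at B3LYP-D3(BJ)/def2-SVP in the gas phase stands at 4.6 kcal/mol above the complex of the two partners; C3-C4 is 2.60 Å long (bond order 0.18), C1-C5 is 2.27 Å long (0.32).

How far has each new bond come once the saddle point is passed? The place to look is the middle of the stretch, at the two distances and at the energy. In the computed path, 49% into the stretch of the path in which the bonds change, the electronic energy at B3LYP-D3(BJ)/def2-SVP in the gas phase stands at 1.8 kcal/mol above the complex of the two partners; C3-C4 is 2.45 Å long (bond order 0.33), C1-C5 is 2.00 Å long (0.60).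

Each new bond also has its own midpoint, which can be read on the same scale. For the bond between the cyano-bearing carbons, C3-C4 is half changed at 63% of the stretch of the path in which the bonds change. For the bond at the methylene end, C1-C5 is half changed at 43% of that stretch.

The question on the parts of the path remains. As to that, along the path the bonds change in one stage.

What is left to look at is the end of the stretch, where the five atoms are close to the ring of the product. The two new bonds can be checked there against each other, along with the energy that has been set free. At that end, 99% into the stretch of the path in which the bonds change, the electronic energy at B3LYP-D3(BJ)/def2-SVP in the gas phase stands at 31.4 kcal/mol below the complex of the two partners; C3-C4 is 1.76 Å long (bond order 0.83), C1-C5 is 1.57 Å long (0.95).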